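What actually moves in this step, `CS/C=[C:3](/[NH+:4]1CCC1)[O-:1].[OH2:6]>>CS/C=[C:3](/[N:4]1CCC1)[OH:1].[OH2:6]`, and what does it cost?

Let us begin with the frontier orbitals of the two molecules. Partner A is `CS/C=[C:3](\[O-:1])[NH+:4]1CCC1`, which bears O1, C3, N4 and H4, and partner B is `[OH2:6]`, which bears H6 and O6. Partner A has the HOMO of partner A at -5.6 eV at B3LYP-D3(BJ)/ma-def2-SVP (with p functions on hydrogen) and the LUMO of partner A at 0.0 eV at B3LYP-D3(BJ)/ma-def2-SVP (with p functions on hydrogen), and partner B has the HOMO of partner B at -8.8 eV at B3LYP-D3(BJ)/ma-def2-SVP (with p functions on hydrogen) and the LUMO of partner B at 1.2 eV at B3LYP-D3(BJ)/ma-def2-SVP (with p functions on hydrogen). Which occupied orbital sits closer to an empty orbital on the other partner? The gap from the HOMO of partner B to the LUMO of partner A at B3LYP-D3(BJ)/ma-def2-SVP (with p functions on hydrogen), 8.8 eV, is larger than the gap from the HOMO of partner A to the LUMO of partner B at B3LYP-D3(BJ)/ma-def2-SVP (with p functions on hydrogen), 6.8 eV.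

As drawn, from left to right, this step is a proton transfer step of an addition of a nitrogen nucleophile to a heterocumulene (the proton moves in the zwitterion over one relay molecule).

Now read the drawing. Partner A holds a four-membered ring and a methylthio group on its carbon-carbon double bond. In partner A, N4 carries H4 and a formal positive charge, and O1 carries a formal negative charge; both stand on C3. Partner B offers O6 with one of its hydrogens, H6. Two bonds form, H4-O6 and O1-H6, and two break, H4-N4 and O6-H6. So O6 gives up H6 to O1 and takes H4 from N4.

To follow these bonds, note that bond orders are Wiberg bond orders in the IAO basis and charges are IAO charges, at B3LYP-D3(BJ)/ma-def2-SVP (with p functions on hydrogen). Do the two hydrogens travel at one pace, or does one move ahead of the other? Where does the transition state lie between the two ends?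

The optimised structure has H4-O6 at 1.36 Å and O1-H6 at 1.09 Å and H4-N4 at 1.17 Å and O6-H6 at 1.38 Å at the transition state. The two breaking bonds start from H4-N4 at 1.04 Å at the reactant end of the path and O6-H6 at 0.99 Å. In terms of bond order, O1-H6 has covered 72% of the way to its product bond order at the transition state, and O6-H6 has covered 69% of the way to its product bond order. Turning to H4, H4-O6 has covered 32% of the way to its product bond order, and H4-N4 has covered 30% of the way to its product bond order. Set against each other, O1-H6 is further along than H4-N4 at the transition state, and at the transition state, H4-O6 is less advanced than O6-H6. On H6 itself, O1-H6 and O6-H6 are about equally far along at the transition state. On average the four forming and breaking bonds stand at 51% of their change in bond order at the transition state, and the transition state is central.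

How do the charges on the two oxygens run along the way? The path opens with O1 with a charge of -0.62 e at the reactant end of the path and O6 with a charge of -0.76 e. The saddle point has O1 with a charge of -0.53 e at the transition state and O6 with a charge of -0.84 e.

For the energies, unless something else is named, barriers are counted from the separated molecules and given in electronic energy, in a conductor-like polarizable continuum model of water, at ωB97M-V/def2-TZVP//B3LYP-D3(BJ)/ma-def2-SVP (with p functions on hydrogen); the geometries were optimised in that medium too. What does it cost to bend each partner into its shape at the saddle point? The electronic distortion energy of partner A at B3LYP-D3(BJ)/ma-def2-SVP (with p functions on hydrogen) in a conductor-like polarizable continuum model of water, 14.7 kcal/mol, is smaller than that of partner B, 46.1 kcal/mol. And what do the bent partners gain from meeting each other? The 14.7 kcal/mol of electronic energy to distort partner A, the 46.1 kcal/mol of electronic energy to distort partner B and the electronic interaction energy of -55.4 kcal/mol between them add up to the barrier of 5.4 kcal/mol in electronic energy above the separated molecules at B3LYP-D3(BJ)/ma-def2-SVP (with p functions on hydrogen) in a conductor-like polarizable continuum model of water.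

How high is the barrier for the step? The calculation gives a barrier that comes to 7.6 kcal/mol above the separated molecules, in electronic energy at ωB97M-V/def2-TZVP//B3LYP-D3(BJ)/ma-def2-SVP (with p functions on hydrogen) in a conductor-like polarizable continuum model of water. Where does the step end? It closes with a reaction energy that comes to -6.1 kcal/mol between the separate, relaxed molecules of the two sides, in electronic energy at ωB97M-V/def2-TZVP//B3LYP-D3(BJ)/ma-def2-SVP (with p functions on hydrogen) in a conductor-like polarizable continuum model of water.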